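In `O=c1o[cH:2][cH:7][c:3](C(F)(F)F)[cH:6]1.CS[C:9]#[CH:4]>>CS[C:9]1=[CH:4][C@H:6]2C(=O)O[C@@H:2]1[CH:7]=[C:3]2C(F)(F)F`, a trifluoromethyl group sits on C3 of the pyrone, next to the reacting carbon C6, and a methylthio group sits directly on the reacting carbon C9 of the alkyne. As drawn, from left to right, this step is a Diels-Alder reaction of a 2-pyrone with an alkyne. The pyrone `O=c1[cH:6][c:3](C(F)(F)F)[cH:7][cH:2]o1` is a six-membered ring of five carbons and one oxygen, with a carbonyl group on the carbon between the ring oxygen and C6. C2 is bonded to the ring oxygen and carries one hydrogen; C6 is bonded to the carbonyl carbon and also carries one hydrogen; C7, between C2 and C3, carries one hydrogen. Written with localised double bonds, the ring has these at C7-C2 and C6-C3, linked through the single bond C3-C7, so the four carbons C2, C7, C3 and C6 make up the diene unit. The alkyne `[CH:4]#[C:9]SC` has the triple bond C4-C9: C4 is the terminal carbon and bears one hydrogen, and C9 bears the sulfur of the methylthio group. Two bonds form: C6-C4 links the carbon next to the carbonyl group to the terminal alkyne carbon, and C2-C9 links the carbon next to the ring oxygen to the sulfur-bearing alkyne carbon. Within the diene unit, C7-C2 drops to a single bond, C6-C3 drops to a single bond, and C3-C7 rises to a double bond. C4-C9 drops from a triple to a double bond. The product `CS[C:9]1=[CH:4][C@H:6]2C(=O)O[C@@H:2]1[CH:7]=[C:3]2C(F)(F)F` is bicyclic, with a new carbocycle of six carbons bridged across C2 and C6 by the intact lactone link; C2 and C6 are now saturated stereocentres, each bearing one hydrogen, C9 keeps the methylthio group on its double bond to C4, and C3 keeps the trifluoromethyl group on its double bond to C7. Both barriers are electronic energies in the gas phase, counted from the separated molecules, on geometries from B3LYP-D3(BJ)/def2-SVP. From B3LYP-D3(BJ)/def2-SVP to ωB97M-V/def2-TZVP this step's barrier goes from 14.9 kcal/mol to 19.4 kcal/mol: by +4.5 kcal/mol. Eight of ten of the 163 steps of its class computed alike show a move between +4.0 kcal/mol and +7.1 kcal/mol, with a median of +4.7 kcal/mol: this step lies inside that span. What to allow for on a next step of this class computed alike: 2.4 kcal/mol around the barrier at B3LYP-D3(BJ)/def2-SVP with the class's median added, as in eight of ten or more of these steps. This step's own sum, 19.6 kcal/mol, misses its barrier at ωB97M-V/def2-TZVP by 0.2 kcal/mol: within the allowance; with nothing added the two barriers lie 4.5 kcal/mol apart; this step is one of the 163 steps counted.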